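`[F:1][C:5][F:4].O=[N+]([O-])c1ccc([C:6]#[C:9]c2ccccc2)cc1>>O=[N+]([O-])c1ccc([C:6]2=[C:9](c3ccccc3)[C:5]2([F:1])[F:4])cc1`

`F[C:5][F:1].CC(=O)N(C)[C:6]#[C:9]c1ccccc1>>CC(=O)N(C)[C:6]1=[C:9](c2ccccc2)[C:5]1(F)[F:1]`

Taken from left to right as drawn, the one reaction is an addition of a singlet carbene to an alkyne (a cyclopropene forms) and so is the other.

Both reactions start from the same carbene: C5, bearing two fluorine atoms, stands on the left-hand side beside an alkyne with a phenyl group on C9. The right-hand side of each reaction is a single molecule that holds all the atoms of the left-hand side. Two bonds form, C5-C6 and C5-C9. C6-C9 is drawn triple on the left-hand side and double on the right-hand side, so one of its three bonds is gone. The product of each reaction has a three-membered carbon ring.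

The one group that changes is the substituent on C6. In the 4-nitrophenyl member, a carbon of a benzene ring is joined to C6, and the nitro group stands on the ring carbon opposite that point of attachment. In the acetyl(methyl)amino member, a nitrogen is joined directly to C6, and that nitrogen bears a methyl group and an acetyl group. In both members, this group stands on C6 on each side of the reaction, so it sits on an atom whose bonds change: at one end of the alkyne on the left-hand side, and on a ring atom on the right-hand side. The nitro group itself lies further off, across the benzene ring from C6.

The reaction energies compared are electronic ones, from the single level B3LYP-D3(BJ)/def2-SVP; a reaction energy is, for both members, the difference between the separate, relaxed molecules of the two sides, left-hand side subtracted from right-hand side; which member has the lower, that is the more negative, reaction energy is said only for differences above 1.0 kcal/mol; in the solvent model no structure is relaxed again: reactants and products stand as optimised in the gas phase. Taken in the gas phase, the reaction energy is -56.6 kcal/mol in the 4-nitrophenyl member's case and -64.7 kcal/mol in the acetyl(methyl)amino member's: the acetyl(methyl)amino member is lower in reaction energy by 8.1 kcal/mol. The 4-nitrophenyl member's reaction energy in a conductor-like polarizable continuum model of acetonitrile amounts to -57.3 kcal/mol, the acetyl(methyl)amino member's to -64.6 kcal/mol: the acetyl(methyl)amino member is lower in reaction energy by 7.3 kcal/mol. The difference, the acetyl(methyl)amino member's reaction energy less the 4-nitrophenyl member's, is itself a reaction energy: that of a formal exchange, the acetyl(methyl)amino member's reaction run forwards and the 4-nitrophenyl member's run backwards. Putting the conductor-like model of acetonitrile in place of the gas phase shifts the 4-nitrophenyl member's reaction energy by -0.7 kcal/mol and the acetyl(methyl)amino member's by +0.1 kcal/mol: the difference goes from -8.1 kcal/mol to -7.3 kcal/mol, a change of 0.8 kcal/mol. In this class, where 177 pairs of 135 reactions are counted, a reaction energy shifts by 0.4 kcal/mol in the median, a difference by 0.3 kcal/mol (sizes only); eight in ten differences change by 0.7 kcal/mol at most; a lower member is named in the gas phase in 79 pairs; in the conductor-like model of acetonitrile that member stays lower in 67, gives way in none, and the call is too close in 12; this pair was itself counted. For a pair of the class that was not counted, take the difference as it stands in the gas phase and use that value in the conductor-like model of acetonitrile: eight pairs out of ten stay within 0.7 kcal/mol; the lower member stays the lower in 67 of 79 pairs that can be ranked; the 0.3 kcal/mol of a difference compares with 0.4 kcal/mol for a reaction energy on its own: larger, though not double; the 0.7 kcal/mol reflects how the differences scatter, not how accurate the continuum model is. Held against that rule, this pair's difference changes by 0.8 kcal/mol, outside the rule's 0.7 kcal/mol; the acetyl(methyl)amino member stays the lower member, in the gas phase and in the conductor-like model of acetonitrile.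

How often such an estimate holds was counted on some computed cases of the class; for further cases it may hold less often.

On the same geometries the more reliable ωB97M-V/def2-TZVP gives gas-phase reaction energies of -50.9 kcal/mol for the 4-nitrophenyl member and -58.2 kcal/mol for the acetyl(methyl)amino member.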